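The bonds to be made and broken carry their atom labels in the reaction as drawn, `O=C(c1cccc([C:9]#[N+:2][S-:7])c1)C(F)(F)F.C[CH:6]=[CH2:8]>>C[C@H:6]1[S:7][N:2]=[C:9](c2cccc(C(=O)C(F)(F)F)c2)[CH2:8]1`. The step drawn here, read from left to right, is a 1,3-dipolar cycloaddition of a nitrile sulfide to an alkene. C9-C8 and S7-C6 are the two bonds that form, and neither exists in the separate molecules. No bond in the drawing breaks outright. C8-C6, the double bond of propene, drops to a single bond. C9-N2, drawn as a triple bond in the nitrile sulfide, is drawn as a double bond in the product. The nitrile sulfide presents the chain of C9, N2 and S7, with a formal positive charge on N2 and a formal negative charge on S7. C9 bears a benzene ring, and at the position meta to C9 that ring carries a trifluoroacetyl group, a ketone carbonyl joined to a trifluoromethyl group. This group stands apart from the labelled atoms and is drawn unchanged on both sides of the arrow. In propene the two alkene carbons differ: C6 carries a methyl group and one hydrogen, while C8 is a methylene end with two hydrogens. The drawing pairs the ends in one way: the carbon end of the nitrile sulfide, C9, joins the methylene end C8, and the sulfur end, S7, joins the methyl-bearing C6. New in the product is a neutral five-membered ring of S7, N2, C9, C8 and C6, with C6 as a stereocentre in the configuration drawn. Barriers from the separated molecules, in electronic energy, in the gas phase, on geometries optimised at B3LYP-D3(BJ)/def2-SVP. From B3LYP/def2-SVP to B3LYP-D3(BJ)/def2-SVP this step's barrier goes from 11.7 kcal/mol to 3.6 kcal/mol: by -8.1 kcal/mol. For that change the class's median is -9.6 kcal/mol over 462 steps computed alike; eight of ten lie between -11.5 kcal/mol and -7.5 kcal/mol; this step lies inside that span. The barrier at B3LYP/def2-SVP with the class's median added came within 2.1 kcal/mol of the barrier at B3LYP-D3(BJ)/def2-SVP in eight of ten or more of these steps: allow for as much on a next step of the class. For this step too the sum came within the allowance: 2.1 kcal/mol, 1.5 kcal/mol from its barrier at B3LYP-D3(BJ)/def2-SVP; without the median added the miss is 8.1 kcal/mol; this step is one of the 462 steps counted.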